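Let us put on the board what the forecaster could see: two drawn reactants, the drawn product, the list of bonds that change, and the level and medium of the question. It saw no energy, no distance and no bond order. For our own bookkeeping, partner A is `N#CC[N:2]=[N+:3]=[N-:4]`, which bears N2, N3 and N4, and partner B is `[CH2:7]=[CH:9]C`, which bears C7 and C9. The whole reaction is `N#CC[N:2]=[N+:3]=[N-:4].C[CH:9]=[CH2:7]>>C[C@@H:9]1[N:2](CC#N)[N:3]=[N:4][CH2:7]1`. Reading the drawing, N2 carries the cyanomethyl group and C9 carries the methyl group. N4 is the end nitrogen of the azide, and C7 is the methylene end of the alkene. Two new bonds, N2-C9 and N4-C7, close a ring of five atoms in the product.

Now the reasoning toward the distances. The forecaster reasoned that N2 and C9 are the two substituted centres, and that joining them should be the costlier part of the ring closure. It therefore expected N2-C9 to be the longer contact at the saddle point. The forecaster thought of N4 as the more electrophilic end of the azide, and it reasoned that the methyl group would push the alkene's pi electrons toward the open carbon C7. That contact was expected to be the shorter one.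

Toward the barrier, the forecaster argued that the frontier orbitals of an azide should pair poorly with a plain alkene. It thought that the cyano group and the methyl group would improve this pairing only slightly. It expected a further penalty in entropy from bringing two molecules into one. On the look of the saddle point, the forecaster reasoned that long forming bonds and partly converted pi bonds should place it midway along the path.

We turn to the optimised saddle point, and we take the substituted pair as our starting question. The geometry shows N2-C9 measuring 2.22 Å at the transition state. On this distance, the forecast of 2.35 Å for N2-C9 was 0.13 Å too long, which counts as a hit. At the other end of the ring the calculation has N4-C7 measuring 2.12 Å. The forecast of 2.15 Å for N4-C7 was 0.03 Å too long, which counts as a hit.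

Next we ask how high the saddle point stands, and we need a convention for that: what follows is free energy (harmonic, 1 atm) at PBE0-D3(BJ)/def2-TZVP on geometries from B3LYP-D3(BJ)/def2-SVP in the gas phase wherever nothing else is named, with each barrier counted from the separated molecules. With fixed geometries we can walk through several functionals: keeping the structures of the saddle point and of the minima on both sides as B3LYP-D3(BJ)/def2-SVP gave them, the barrier in free energy (harmonic, 1 atm) above the separated molecules in the gas phase is 25.4 kcal/mol at B3LYP-D3(BJ)/def2-SVP, 30.6 kcal/mol at M06-2X/6-311+G(d,p), 33.9 kcal/mol at M06-2X/def2-TZVP, 31.8 kcal/mol at ωB97M-V/def2-TZVP and 28.4 kcal/mol at PBE0-D3(BJ)/def2-TZVP. For the height, then, the blind forecast of 31.0 kcal/mol for the barrier in free energy (harmonic, 1 atm) above the separated molecules at PBE0-D3(BJ)/def2-TZVP//B3LYP-D3(BJ)/def2-SVP in the gas phase was 2.6 kcal/mol too high.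

What remains is where along the path this structure sits. A word on definitions: bond orders are Wiberg bond orders in the IAO basis and charges are IAO charges, at B3LYP-D3(BJ)/def2-SVP. In those terms N2-C9 has covered 30% of the way to its product bond order at the transition state, and N4-C7 has covered 37% of the way to its product bond order. We also note that on average the two forming bonds stand at 34% of their change in bond order. As to the position, the blind forecast that the transition state would be central does not hold: the transition state is early.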